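Notes to self on the step `[H]/N=[C:8](\C)[CH:7](C(=C)O)/[C-:2]=[O+:3]/[H]>>[H]/N=[C:8](C)/[C:2]([OH:3])=[CH:7]\C(=C)O`. Start with what the drawing shows. In `[H]/N=[C:8](\C)[CH:7](C(=C)O)/[C-:2]=[O+:3]/[H]` the carbon C7 carries three carbon groups and one hydrogen: the imine carbon C8, which also holds a methyl group; an enol unit made of a terminal methylene carbon and a hydroxyl-bearing carbon; and C2, drawn with a negative charge next to the positively charged, protonated O3. In `[H]/N=[C:8](C)/[C:2]([OH:3])=[CH:7]\C(=C)O` the imine carbon sits on C2. So the imine group migrates from one carbon to its neighbour: C2-C8 forms and C8-C7 breaks. In the drawing C2-O3 drops to a single bond and C2-C7 rises to a double bond, leaving O3 as an ordinary hydroxyl group and both formal charges gone.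

At the saddle point C2, C7 and C8 make up a three-membered ring of reacting atoms, with O3 outside it on C2. The saddle point and the minima on both sides were optimised at B3LYP-D3(BJ)/def2-SVP; the other levels are single points on those same structures.

Open questions for later: how high is the barrier for this shift, and how does the number differ when the level changes?

Convention for these notes: unless something else is named, an energy here is an electronic energy at B3LYP-D3(BJ)/def2-SVP in the gas phase, and a barrier is counted from the minimum at the reactant end of the path.

Shifts before absolute values, starting with the same method minus the dispersion term. Going from B3LYP-D3(BJ)/def2-SVP to B3LYP/def2-SVP//B3LYP-D3(BJ)/def2-SVP, in electronic energy in the gas phase, moves the barrier, counted from the minimum at the reactant end of the path, by 0.5 kcal/mol, which counts as about the same. Next level: going from B3LYP-D3(BJ)/def2-SVP to M06-2X/def2-TZVP//B3LYP-D3(BJ)/def2-SVP, in electronic energy in the gas phase, moves the barrier, counted from the minimum at the reactant end of the path, by 1.0 kcal/mol, which counts as about the same. For the third one, going from B3LYP-D3(BJ)/def2-SVP to ωB97M-V/def2-TZVP//B3LYP-D3(BJ)/def2-SVP, in electronic energy in the gas phase, raises the barrier, counted from the minimum at the reactant end of the path, by 2.9 kcal/mol.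

Now the barriers themselves, same order of levels. As computed, the barrier in electronic energy above the minimum at the reactant end of the path in the gas phase, always with the saddle point and the minima on both sides as optimised at B3LYP-D3(BJ)/def2-SVP, comes to 23.0 kcal/mol at B3LYP-D3(BJ)/def2-SVP, 22.5 kcal/mol at B3LYP/def2-SVP, 23.9 kcal/mol at M06-2X/def2-TZVP and 25.9 kcal/mol at ωB97M-V/def2-TZVP.

The reaction energies get their own paragraph. At the geometry's own level the calculation finds a reaction energy of -49.7 kcal/mol in electronic energy between the minima at the two ends of the path at B3LYP-D3(BJ)/def2-SVP in the gas phase. The next entry is a reaction energy of -50.2 kcal/mol in electronic energy between the minima at the two ends of the path at B3LYP/def2-SVP//B3LYP-D3(BJ)/def2-SVP in the gas phase. Then comes a reaction energy of -46.2 kcal/mol in electronic energy between the minima at the two ends of the path at M06-2X/def2-TZVP//B3LYP-D3(BJ)/def2-SVP in the gas phase. The remaining single point yields a reaction energy of -42.6 kcal/mol in electronic energy between the minima at the two ends of the path at ωB97M-V/def2-TZVP//B3LYP-D3(BJ)/def2-SVP in the gas phase.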